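Two bonds have to be made in `COC(=O)C[C:6]#[N+:2][S-:9].c1ccc([C:4]#[CH:8])nc1>>COC(=O)C[c:6]1[n:2][s:9][cH:8][c:4]1-c1ccccn1`, C6-C4 and S9-C8, and none has to go completely. As drawn, from left to right, this step is a 1,3-dipolar cycloaddition of a nitrile sulfide to an alkyne.

Note to self: start with the atoms, then the substituents. The nitrile sulfide is `COC(=O)C[C:6]#[N+:2][S-:9]`, and its reacting chain runs C6, N2, S9. C6 is joined to N2 by a triple bond, N2 carries the formal plus charge, and S9 carries the formal minus charge. S9 is a terminal atom with nothing else on it. Besides N2, C6 has one substituent, a methylene group, and that methylene leads on to a methyl ester. The ester group stands one carbon away from C6 and has no bond on the list of changes.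

The alkyne is `[CH:8]#[C:4]c1ccccn1`, a pyridine with an ethynyl group on the ring carbon next to the ring nitrogen. C4 is the internal alkyne carbon and bears the pyridine ring. C8 is the terminal alkyne carbon and bears one hydrogen. Of this molecule's bonds, only the triple bond C4-C8 is on the list; the pyridine ring stays as drawn.

The pairing as drawn: the carbon end of the nitrile sulfide, C6, meets the substituted alkyne carbon C4, and the sulfur end, S9, meets the terminal carbon C8.

New in `COC(=O)C[c:6]1[n:2][s:9][cH:8][c:4]1-c1ccccn1` is a five-membered isothiazole ring, closed by C6-C4 and S9-C8, with C6-N2 and C4-C8 now ring bonds and the formal charges gone. C6 bears the methylene with its ester, C4 the pyridine ring, and C8 its hydrogen.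

Barriers from the complex of the two partners, in electronic energy, in the gas phase, on geometries optimised at B3LYP-D3(BJ)/def2-SVP. Counted from the separated molecules this step's barrier at B3LYP-D3(BJ)/def2-SVP is 0.1 kcal/mol: the two first bind to a complex 14.7 kcal/mol below them, and it is from that complex that the climb to the saddle point starts; so the barriers here count from it. One caution: in a basis of this size each partner borrows the other's basis functions once the two are close, which lowers the complex and the transition state by a few kcal/mol against the separated molecules (basis-set superposition). This step's barrier is 14.8 kcal/mol at B3LYP-D3(BJ)/def2-SVP and 14.9 kcal/mol at B3LYP-D3(BJ)/def2-TZVP: it moves by +0.1 kcal/mol. That move has a median of +0.5 kcal/mol in its class (363 steps computed alike) and runs from -0.4 kcal/mol to +1.0 kcal/mol in eight of ten: this step lies inside that span. The class's median move, +0.5 kcal/mol, is small: what counts on a next step of this class computed alike is the allowance: the barrier at B3LYP-D3(BJ)/def2-SVP with the median added came within 0.9 kcal/mol of the barrier at B3LYP-D3(BJ)/def2-TZVP in eight of ten or more of these steps. For this step too the sum came within the allowance: 15.3 kcal/mol, 0.4 kcal/mol from its barrier at B3LYP-D3(BJ)/def2-TZVP; without the median added the miss is 0.1 kcal/mol; this step is one of the 363 steps counted.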